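Which bonds form, and which break? `C/[C:6](=[N:13]\N)[C:7](N)=[N+:4]=[N-:10]>>C[c:6]1[n:13](N)[n:10][n:4][c:7]1N` is where the asking starts. The first reaction has one molecule on its left side, `C/[C:6](=[N:13]\N)[C:7](N)=[N+:4]=[N-:10]`. What has to be known of it is what sits on each labelled atom. C6 carries a methyl group and a double bond to N13, and N13 carries an amino group. A single bond joins C6 to C7. C7 carries an amino group of its own and a double bond to N4, which bears a formal positive charge. N4 is double-bonded to the terminal N10, which bears the formal negative charge. The labelled atoms make an open chain of five, N13, C6, C7, N4, N10, with N13 at one end and N10 at the other. One bond forms, N13-N10, and it joins the two ends. By the drawings nothing breaks.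

What is there at the end that was absent at the start? A ring of five atoms, `C[c:6]1[n:13](N)[n:10][n:4][c:7]1N`, in which N13, N10, N4, C7 and C6 stand in that sequence. The methyl group is still on C6 and the amino groups are still on N13 and C7. The formal charges on N4 and N10 are gone. Every atom of the chain is found again in the ring compound: one molecule goes in and one comes out.

`C[N:5]=[N+:2]=[CH-:11].O[C:9]#[CH:3]>>C[n:5]1[cH:3][c:9](O)[cH:11][n:2]1` is the second reaction, and the same questions go to it. Its left side holds two molecules. `C[N:5]=[N+:2]=[CH-:11]` is a chain of three labelled atoms. N5 carries a methyl group and is double-bonded to N2. N2 bears a formal positive charge and is double-bonded to C11, which carries one hydrogen and the formal negative charge. `O[C:9]#[CH:3]` is an alkyne: C9 carries a hydroxyl group, C3 carries a hydrogen, and a triple bond joins the two carbons. Two bonds form, C9-C11 and N5-C3. Each runs from an end of the three-atom chain to a carbon of the alkyne. Here too nothing breaks by the drawings. At the saddle point the reacting atoms form a ring of five atoms. The right side, `C[n:5]1[cH:3][c:9](O)[cH:11][n:2]1`, is one molecule, a ring of five atoms in the sequence N5, C3, C9, C11, N2. The methyl group is still on N5 and the hydroxyl group still on C9. The formal charges and the triple bond are gone from the drawing.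

Where are the two alike? Both start with a unit of cumulated double bonds whose middle nitrogen is formally positive and whose end atom is formally negative. Both end in an uncharged ring of five atoms with neighbouring nitrogens and a methyl group. Where do they part? The negative end is a nitrogen in the first reaction and a carbon in the second. The new bond of the first reaction is a nitrogen-nitrogen bond; the second makes a carbon-carbon and a nitrogen-carbon bond. The ring holds three nitrogens in the first reaction and two in the second. Amino groups stand in the first reaction, a hydroxyl group in the second. On the count of molecules and on the hydrogens, the second reaction starts from two molecules, the first reaction from one; in neither is a hydrogen among the atoms whose bonds form or break.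

Next come the barriers. The first reaction's barriers are counted from the minimum at the reactant end of the path, the second's from the separated molecules; all stand at ωB97M-V/def2-TZVP on geometries from B3LYP-D3(BJ)/def2-SVP in the gas phase. The chain and the two separate molecules also vibrate, turn and move, and the terms for their motion need a source. A frequency calculation at B3LYP-D3(BJ)/def2-SVP gives the zero-point and thermal terms; the temperature is 298.15 K. Now the ring closure of the chain, then the joining of the two molecules. The first reaction's barrier in kcal/mol: electronic energy 8.7; with zero-point energy 8.5; enthalpy 8.0; free energy (harmonic, 1 atm) 9.6; free energy (low modes after Grimme, 1 M) 9.2. The barrier of the second reaction, kind by kind, in kcal/mol: 9.6 (electronic energy), 11.1 (with zero-point energy), 10.3 (enthalpy), 22.3 (free energy, harmonic, 1 atm), 20.4 (free energy, low modes after Grimme, 1 M). One chain goes in on one side and two molecules on the other; what does the choice of standard state do to each? From 1 atm to 1 M: the second reaction's free-energy barrier, in which two molecules become one saddle point, falls by 1.9 kcal/mol at 298.15 K (RT ln 24.46); the first reaction's, in which one species goes in, stays as it is. The low modes' treatment after Grimme moves the first reaction's barrier by -0.4 and the second's by 0.0 kcal/mol in the last step, apart from the standard state.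

With the chain's ring closure and the joining of alkyne and three-atom chain side by side, the two barriers, within 1.0 kcal/mol of each other in electronic energy, lie 11.2 kcal/mol apart in free energy (low modes after Grimme, 1 M), the second reaction's the higher. For the chain that stays one molecule and the pair that becomes one structure, from enthalpy to free energy (harmonic, 1 atm) the second reaction's barrier shifts by +12.0 and the first reaction's by +1.6 kcal/mol; 10.4 kcal/mol lies between the two steps, and the higher one is the second reaction's. The first reaction's step from enthalpy to free energy (harmonic, 1 atm), +1.6 kcal/mol, by its parts: 0.0 from translation, +0.1 from rotation, +1.5 kcal/mol from vibrations. The second reaction: translation +10.6, rotation +4.4, vibrations -3.0 kcal/mol: together the step of +12.0 kcal/mol from enthalpy to free energy (harmonic, 1 atm). One molecule stays one in the ring closure and two molecules become one structure in the joining: of the two steps from enthalpy to free energy, the motion of whole molecules (translation and rotation) gives +15.0 in the second reaction and +0.1 kcal/mol in the first reaction: in the second reaction the vibrations give back a part of what the lost motion costs. Held against other pairs of one molecule and two, the step from enthalpy to free energy is the higher for the reaction from two molecules, as in 100 of 100 pairs of this kind. Where two molecules must meet, the saddle point has less freedom of motion than the separate molecules; the entropy lost, times the temperature, adds to the free-energy barrier. Of the ring closure and of the joining of two molecules one thing remains to be said: in both reactions the step that moves the barrier most is the step from enthalpy to free energy (harmonic, 1 atm): +1.6 kcal/mol in the first, +12.0 kcal/mol in the second.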